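The question is what changes at the reacting atoms in the step `C[O:6][C:9](C)(O)[NH:8][CH2:1]C>>[H]/[N:8]=[C:9](\C)O.C[O:6][CH2:1]C`, and what the calculation gives for the barrier of this step and for a next step of its class. C1-O6 has to form, C1-N8 and C9-O6 have to break, and C9-N8 rises to a double bond. By its class are meant the steps of two public data sets, computed anew, that share its pattern of bonds formed, broken and changed in order between the same elements.

The reactant, `C[O:6][C:9](C)(O)[NH:8][CH2:1]C`, is one open-chain molecule with no ring as drawn. C9 carries four single bonds: to a methyl group, to a hydroxyl group, to O6 and to N8. O6 is the oxygen of a methoxy group, and it bears C9 and one methyl group. N8 is an amine nitrogen that bears C9, C1 and one hydrogen. C1 is the methylene end of an ethyl group, with two hydrogens and a methyl group besides its bond to N8. C1 and O6 are unconnected in the reactant, and they stand at the two ends of the chain C1, N8, C9, O6. At the saddle point the reacting atoms form a ring of four atoms.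

Two molecules are drawn on the product side. The first, `C[CH2:1][O:6]C`, is ethyl methyl ether and holds the new bond C1-O6: C1 now bears O6 in place of N8, and O6 bears C1 and its methyl group. The second, `[H]/[N:8]=[C:9](\C)O`, holds the new carbon-nitrogen double bond: C9 now bears N8, its methyl group and its hydroxyl group, and N8 bears C9 and its one hydrogen. No bond to a hydrogen is among the bonds that change.

Barriers from the minimum at the reactant end of the path, in electronic energy, in the gas phase, on geometries optimised at B3LYP-D3(BJ)/def2-SVP. This step's barrier is 83.8 kcal/mol at B3LYP/def2-SVP and 82.6 kcal/mol at B3LYP-D3(BJ)/def2-SVP: it moves by -1.2 kcal/mol. Among the 143 steps of its class computed alike the median move is -0.3 kcal/mol; between -1.0 kcal/mol and +0.3 kcal/mol lie eight of ten: this step lies under the lower end of that span. The class's median move, -0.3 kcal/mol, is small: what counts on a next step of this class computed alike is the allowance: the barrier at B3LYP/def2-SVP with the median added came within 0.7 kcal/mol of the barrier at B3LYP-D3(BJ)/def2-SVP in eight of ten or more of these steps. For this step the sum is 83.5 kcal/mol and the barrier at B3LYP-D3(BJ)/def2-SVP 82.6 kcal/mol: 0.9 kcal/mol apart, outside the allowance; with nothing added the two barriers lie 1.2 kcal/mol apart; this step is one of the 143 steps counted.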